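`[CH:3]#[N+:6][S-:7].CO[CH:4]=[CH2:2]`

A methoxy group sits on C4 of the alkene, C2 at the other end of that double bond bears two hydrogens, and C3 of the nitrile sulfide bears one hydrogen: `[CH:3]#[N+:6][S-:7].CO[CH:4]=[CH2:2]>>CO[C@H:4]1[S:7][N:6]=[CH:3][CH2:2]1`. As drawn, from left to right, this step is a 1,3-dipolar cycloaddition of a nitrile sulfide to an alkene. The nitrile sulfide `[CH:3]#[N+:6][S-:7]` is a chain of C3, N6 and S7, with a triple bond between C3 and N6, a formal positive charge on N6 and a formal negative charge on S7. The alkene `[CH2:2]=[CH:4]OC` is methyl vinyl ether, with its double bond between C4 and C2. C3-C2 forms at the carbon end of the chain, and S7-C4 forms at the sulfur end. C3-N6 drops to a double bond, and C2-C4 drops to a single bond. The product `CO[C@@H:4]1[CH2:2][CH:3]=[N:6][S:7]1` is a five-membered ring of C4, S7, N6, C3 and C2 that carries formal charges on none of its atoms. Its C4 is a stereocentre bearing the methoxy oxygen, S7, C2 and one hydrogen. Barriers are heights above the separated molecules; every structure stays as optimised in the gas phase; a solvent model changes the energy alone; one level serves throughout, B3LYP-D3(BJ)/def2-SVP, and the energies are electronic. The barrier of this step is 2.6 kcal/mol in the gas phase, 3.5 kcal/mol in a conductor-like polarizable continuum model of toluene; the shift with the change of medium is +0.9 kcal/mol. With 570 steps of this class counted, the shifts centre on a median of +1.4 kcal/mol, with eight of ten inside +0.9 kcal/mol to +2.3 kcal/mol; this step, itself counted, lies at the lower edge of that span. As for a further step of this class, the barrier in the conductor-like model of toluene is estimated as the one in the gas phase plus 1.4 kcal/mol; that estimate has a margin of 0.9 kcal/mol (so far does the span reach from its median); what the margin covers is the shift's spread among the counted steps, not a model's error; at 0.9 kcal/mol the margin is over half of the median's 1.4 kcal/mol: the rule says which way the barrier shifts rather than how far. For the step at hand, 2.6 kcal/mol plus 1.4 kcal/mol gives 4.0 kcal/mol; in the conductor-like model of toluene the calculation finds 3.5 kcal/mol, a distance of 0.5 kcal/mol, inside the margin; the barrier in the gas phase, left as it is, lies 0.9 kcal/mol from the value computed in the conductor-like model of toluene.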